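In `CC(=O)[C:10]1=[C:6](C)[N:7](C)[C:2](=[O:9])[C:4]1=[O:5]>>CC(=O)[C:10](/[C:6](C)=[N:7]/C)=[C:4]=[O:5].[C-:2]#[O+:9]` the bonds that have to break are N7-C2 and C2-C4, and no new bond forms. The step drawn here, read from left to right, is a loss of carbon monoxide from a pyrrole-2,3-dione to an imidoylketene. The ring of the reactant has five atoms and runs C10, C6, N7, C2, C4, with C4 bonded back to C10. C2 carries O9 and C4 carries O5, which makes C2 and C4 two neighbouring carbonyl carbons. N7 bears a methyl group, C6 bears another, and C10 bears an acetyl group. Breaking N7-C2 and C2-C4 takes C2 out of the ring with O9 still attached. That pair is the free carbon monoxide, drawn with a triple bond between C2 and O9, a formal minus charge on C2 and a formal plus charge on O9. The open chain that remains runs N7, C6, C10, C4, O5. N7-C6 rises to a double bond, which makes the imine. C10-C6 drops to a single bond. C4-C10 rises to a double bond, and C4 in the product has double bonds to both C10 and O5. Each barrier stands above the reactant at its lowest located minimum; all barriers rest on electronic energies from B3LYP-D3(BJ)/def2-SVP; the structures are the gas-phase ones throughout, and a solvent model is laid on them in single-point calculations. This step's barrier is 56.2 kcal/mol in a conductor-like polarizable continuum model of acetonitrile and 58.0 kcal/mol in the SMD (solvation model based on density) continuum model of acetonitrile, and the shift is +1.8 kcal/mol. Looking at all 245 counted steps of this class, the median shift of the barrier is +1.6 kcal/mol; eight of ten lie between +1.3 kcal/mol and +1.9 kcal/mol; this step belongs to those counted and lies within that span. For a further step that belongs to this class, add 1.6 kcal/mol to the value in the conductor-like model of acetonitrile, and the result estimates that step's barrier in the SMD model of acetonitrile, plus or minus 0.3 kcal/mol, the span's greatest distance from the median; that margin is on the change of model alone. Carried out on this step, the rule gives 56.2 kcal/mol plus 1.6 kcal/mol, that is 57.8 kcal/mol; the barrier computed in the SMD model of acetonitrile is 58.0 kcal/mol; the two lie 0.2 kcal/mol apart, inside the margin; without the 1.6 kcal/mol of the rule the gap is 1.8 kcal/mol.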